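`C[Si:1](C)(C)[N:4](c1cccc([N+](=O)[O-])c1)[CH:9]=[O:3]`

Three groups sit on nitrogen N4 in the starting material `C[Si:1](C)(C)[N:4](c1cccc([N+](=O)[O-])c1)[CH:9]=[O:3]`: a trimethylsilyl group through Si1, a formyl group through C9, and a phenyl ring that carries a nitro group meta to N4. The molecule is a formamide whose nitrogen bears silicon and an aryl ring, and no hydrogen. Next to N4, C9 bears one hydrogen and a double bond to O3, and Si1 bears three methyl groups besides N4. The step as drawn is `C[Si:1](C)(C)[N:4](c1cccc([N+](=O)[O-])c1)[CH:9]=[O:3]>>C[Si:1](C)(C)[O:3]/[CH:9]=[N:4]/c1cccc([N+](=O)[O-])c1`. As drawn, from left to right, this step is a 1,3-shift of a silyl group from nitrogen to oxygen.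

Four atoms take part: Si1, N4, C9 and O3. In the reactant they form a chain, with N4 and C9 between silicon and oxygen. Si1-N4 breaks and Si1-O3 forms, so silicon passes from nitrogen to oxygen and carries its three methyl groups with it. In the same step N4-C9 rises to a double bond and C9-O3 drops to a single bond. The hydrogen stays on C9 and the aryl ring stays on N4. The nitro group keeps its place on the ring and, as drawn, holds the only formal charges on either side, one plus and one minus. The product `C[Si:1](C)(C)[O:3]/[CH:9]=[N:4]/c1cccc([N+](=O)[O-])c1` is a silyl formimidate. New in it are the single bond Si1-O3 and the double bond N4-C9. O3 now bears Si1 and C9, and N4 bears C9 and the aryl ring. As drawn, O3 and the aryl ring lie on opposite sides of that double bond.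

Geometries from B3LYP-D3(BJ)/def2-SVP; on them electronic energies in the gas phase, barriers from the reactant at its lowest located minimum. Between B3LYP-D3(BJ)/def2-SVP and ωB97M-V/def2-TZVP this step's barrier moves by -1.4 kcal/mol: from 20.1 kcal/mol to 18.7 kcal/mol. The 92 steps of its class computed alike show -2.1 kcal/mol in the median for that change, eight of ten between -3.6 kcal/mol and -1.5 kcal/mol: this step lies over the upper end of that span. What to allow for on a next step of this class computed alike: 1.5 kcal/mol around the barrier at B3LYP-D3(BJ)/def2-SVP with the class's median added, as in eight of ten or more of these steps. On this step itself 20.1 kcal/mol with the median added gives 18.0 kcal/mol, 0.7 kcal/mol from the 18.7 kcal/mol at ωB97M-V/def2-TZVP: within that allowance; that allowance is the span's longer side: a step can lie beyond the nearer end of the span and within the allowance; without the median added the miss is 1.4 kcal/mol; this step is one of the 92 steps counted.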